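I begin with what the forecaster could see. It had the drawn structures, the list of bonds that change, the method and the question. It had none of the calculation's numbers. I put myself in the same seat and read the drawing.

The reactant is `C[C:1]1(C)[N:5]=[C:2](O)[CH2:7]1`. It is a ring of four atoms: C1, N5, C2 and C7. C1 carries two methyl groups. C2 carries a hydroxyl group and is drawn with a double bond to N5. C7 is a methylene group. The products are `C[C:1](C)=[CH2:7]` and `O[C:2]#[N:5]`. So the ring splits into two pieces. C7-C2 breaks. C1-N5 breaks. C1-C7 rises to a double bond. The link from C2 to N5 is drawn double in the reactant and triple in the product. The reacting atoms are the four ring atoms themselves.

Now the forecaster's line of thought. The forecaster reasoned that a symmetric splitting of such a ring is formally forbidden, so the two breaking bonds should be stretched unequally at the transition state. It reasoned that C1 would take on cationic character that the two methyl groups could stabilise. It thought that N5 could carry the complementary negative charge, and that the hydroxyl group would help. The forecaster concluded that C1-N5 would be the more stretched bond and that C7-C2 would be only moderately elongated. On the barrier, the forecaster argued that opening the small ring and making a strong triple bond should help, and that breaking two sigma bonds in a forbidden way should cost. The forecaster judged that the transition state would be central, since it pictured both bonds stretched but the second not broken.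

I commit to that as the expectation and turn to the saddle point. For the two breaking bonds the calculation gives 1.59 Å for C7-C2 and 2.39 Å for C1-N5 at the transition state. I want bond orders next, and a convention goes with them: by bond order is meant the Wiberg bond order in the IAO basis, by charge the IAO charge, at B3LYP-D3(BJ)/def2-SVP on the data set's geometries. The calculation gives a bond order of 0.23 for C1-N5 at the transition state and a bond order of 0.76 for C7-C2. On how far each has changed: C1-N5 has made 76% of its change in bond order, and C7-C2 has made 24% of its change in bond order. On the pair as a whole: the two breaking bonds have made 50% of their change in bond order on average. The charges come next, and the calculation gives a charge of 0.25 e on C1 and a charge of -0.52 e on N5.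

Now I need energies. The convention is this: unless something else is named, an energy here is an electronic energy at B3LYP-D3/TZVP in the gas phase, and a barrier is counted from the reactant as the data set optimised it on its own. The RGD1 data set reports no path followed from this saddle point at a DFT level; it assigned the saddle point to this reaction with a trained classifier; the energies, at B3LYP-D3/TZVP, are the set's own, and the bond orders and charges are ours, at B3LYP-D3(BJ)/def2-SVP on the set's geometries. For the splitting of the ring the calculation gives a barrier in electronic energy at B3LYP-D3/TZVP in the gas phase (above the reactant as the data set optimised it on its own) that comes to 59.8 kcal/mol. Between the two sides it gives a 17.6 kcal/mol reaction energy in electronic energy at B3LYP-D3/TZVP in the gas phase (between the molecules of the two sides, each as the data set optimised it on its own). For the way back it gives a reverse barrier of 42.1 kcal/mol in electronic energy at B3LYP-D3/TZVP in the gas phase (above the separate products, each as the data set optimised it on its own).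

I go through the items one by one. On C1-N5: the blind forecast of 2.20 Å for C1-N5 at the transition state came out 0.19 Å too short. On C7-C2: the forecast of 1.90 Å for C7-C2 came out 0.31 Å too long. On the position of the saddle point: the blind forecast that the transition state would be central holds: the saddle point is central. On the barrier: the blind forecast of 42.0 kcal/mol for the barrier in electronic energy at B3LYP-D3/TZVP in the gas phase (above the reactant as the data set optimised it on its own) came out 17.8 kcal/mol too low.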